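What could the forecaster see, and what could it not? It saw structures and the bonds that change, and it saw no number of the calculation. The reaction as drawn is `C(=O)(c1[c:2]([Cl:3])c(Cl)c(Cl)nc1Cl)N1CCOCC1.C[S-:6]>>Clc1c(Cl)[c:2](c(C(N2CCOCC2)=O)c(n1)Cl)[S:6]C.[Cl-:3]`. The drawing shows an attack of an anion at a halogen-bearing aromatic carbon. Two bonds change: C2-S6 forms and C2-Cl3 breaks. The six-membered ring of the substrate holds one nitrogen and carries four chlorines, and the methanethiolate bears its negative charge on sulfur.

What can be reasoned from that alone? The forecaster reasoned that C2 was strongly activated. It thought that the ring nitrogen, para to C2, could take up negative charge directly. It expected the three other chlorines and the amide carbonyl to withdraw further electron density. The forecaster judged that the thiolate was a soft nucleophile and chloride a good leaving group. It expected a single transition state with charge moved into the ring. The forecaster reasoned that the electron-poor ring would put that transition state on the early side. It expected C2-S6 to be clearly longer there than a normal aryl sulfide bond. It expected C2-Cl3 to be stretched, since chloride loss should be under way. And the barrier? The forecaster reasoned that the partners in contact would enjoy electrostatic stabilisation, and that reaching the transition state would cost some of it along with some entropy. It judged that charge spreading well over the polychlorinated ring would offset that cost.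

Before any of this can be tested, the source of the figures has to be known. OrbMol v2 (a neural network potential) supplied the structures and energies. Barriers start from the partners' complex, as gas-phase free energy (298 K and 1 atm, low modes treated after Grimme).

What does the step yield overall? The substrate and the methanethiolate go to products with a reaction energy that comes to -16.6 kcal/mol from one end of the path to the other, with the products together as one complex. How high does the barrier lie? The calculation arrives at a barrier of 4.8 kcal/mol. The blind guess of 10.0 kcal/mol for the barrier proved 5.2 kcal/mol too high. The start is one located arrangement of the partners, in one conformer, which need not be the lowest.

A barrier says nothing about the bonds themselves, so what is known of them at the saddle point? Charges and Wiberg bond orders come from GFN2-xTB. The calculation returns a C2-S6 bond order of 0.31 in the transition state and a C2-Cl3 bond order of 0.98.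

How far apart are S6 and C2? The optimised geometries give C2-S6 at 1.78 Å at the end of the path and a C2-S6 distance of 2.59 Å in the transition state. The forecast of 2.22 Å for C2-S6 proved 0.37 Å too short.

What remains is the bond to chlorine. Here the computed structures have C2-Cl3 of length 1.72 Å at the path's reactant end and a C2-Cl3 distance of 1.74 Å at the transition state. The guess of 1.93 Å for C2-Cl3 proved 0.19 Å too long. The potential stands in for ωB97M-V in def2-TZVPD. The energy of the saddle point was lowered by three tenths of a kcal/mol, to match DFT on steps of this kind.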